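The bonds to make and break in `C[C:9](C)([C:7]#[CH:4])[O:5][S@@:3](=O)c1ccoc1>>C[C:9](C)=[C:7]=[CH:4][S:3](=O)(c1ccoc1)=[O:5]` are C4-S3, which forms, and C9-O5, which breaks. The step drawn here, read from left to right, is a [2,3] rearrangement of a propargyl sulfinate to an allenyl sulfone. Reading the left side as a chemist reads any drawing, C9 carries two methyl groups and holds the alkyne through C7, and C4 is the end carbon of that alkyne. O5 bridges C9 and S3, and S3 also bears the five-membered oxygen ring. On the right, C7-C9 rises to a double bond and O5-S3 rises to a double bond. C4-C7, a triple bond on the left, is a double bond on the right, so the product is an allene with the sulfone group on C4.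

The saddle point, where the reacting atoms form a ring of five atoms, and the minima on both sides were optimised at B3LYP-D3(BJ)/def2-SVP in gas phase. Every other level here is a single point on those structures. What I want to know is plain. How high is the barrier, does the step release energy or cost it, and how far do those two numbers differ from level to level?

Energies are given in electronic energy at B3LYP-D3(BJ)/def2-SVP in the gas phase and a barrier is counted from the reactant at its lowest located minimum, unless something else is named. For this rearrangement the calculation gives a barrier that comes to 30.3 kcal/mol above the reactant at its lowest located minimum, in electronic energy at B3LYP-D3(BJ)/def2-SVP in the gas phase. Between the two ends of the step lies a reaction energy that comes to -2.2 kcal/mol between the reactant and the product, each at its lowest located minimum, in electronic energy at B3LYP-D3(BJ)/def2-SVP in the gas phase.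

Now the single points. Start with the one that swaps only the functional and keeps the basis set. It returns a barrier that comes to 30.3 kcal/mol above the reactant at its lowest located minimum, in electronic energy at PBE0-D3(BJ)/def2-SVP//B3LYP-D3(BJ)/def2-SVP in the gas phase. Beside that barrier stands a reaction energy that comes to -6.6 kcal/mol between the reactant and the product, each at its lowest located minimum, in electronic energy at PBE0-D3(BJ)/def2-SVP//B3LYP-D3(BJ)/def2-SVP in the gas phase. From B3LYP-D3(BJ)/def2-SVP to PBE0-D3(BJ)/def2-SVP//B3LYP-D3(BJ)/def2-SVP the barrier, counted from the reactant at its lowest located minimum, moves by 0.0 kcal/mol: the two values count as about the same; both barriers are in electronic energy in the gas phase.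

The next single point returns a barrier that comes to 36.1 kcal/mol above the reactant at its lowest located minimum, in electronic energy at M06-2X/6-311+G(d,p)//B3LYP-D3(BJ)/def2-SVP in the gas phase. With it comes a reaction energy that comes to 0.5 kcal/mol between the reactant and the product, each at its lowest located minimum, in electronic energy at M06-2X/6-311+G(d,p)//B3LYP-D3(BJ)/def2-SVP in the gas phase. With B3LYP-D3(BJ)/def2-SVP as the reference, M06-2X/6-311+G(d,p)//B3LYP-D3(BJ)/def2-SVP gives a barrier, counted from the reactant at its lowest located minimum, that is 5.8 kcal/mol higher, in electronic energy in the gas phase.

The last single point arrives at a barrier that comes to 29.2 kcal/mol above the reactant at its lowest located minimum, in electronic energy at ωB97X-D/def2-TZVP//B3LYP-D3(BJ)/def2-SVP in the gas phase. For the two ends of the step it gives a reaction energy that comes to -18.6 kcal/mol between the reactant and the product, each at its lowest located minimum, in electronic energy at ωB97X-D/def2-TZVP//B3LYP-D3(BJ)/def2-SVP in the gas phase. With B3LYP-D3(BJ)/def2-SVP as the reference, ωB97X-D/def2-TZVP//B3LYP-D3(BJ)/def2-SVP gives a barrier, counted from the reactant at its lowest located minimum, that is 1.1 kcal/mol lower, in electronic energy in the gas phase.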